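Start with what sits on the reacting atoms in `c1ccc([C@@H:8]([O:7][CH:3]=[CH2:2])[CH:4]=[CH2:5])cc1`. C8 carries three things: a phenyl ring, the oxygen O7 and the vinyl group made of C4 and C5. O7 in turn carries a second vinyl group, C3 and C2. Count round from C2 through C3, O7, C8 and C4 to C5 and there are six atoms in a row, with the two open ends being methylene carbons. The product `c1ccc(/[CH:8]=[CH:4]/[CH2:5][CH2:2][CH:3]=[O:7])cc1` is an aldehyde with a trans alkene next to the phenyl ring. To get there, C2-C5 forms and O7-C8 breaks. C3-O7 rises to a double bond, C8-C4 rises to a double bond, C2-C3 drops to a single bond, and C4-C5 drops to a single bond. In the transition state the six reacting atoms make a ring in the chair shape.

What would one expect from the drawing alone? The forecaster reasoned that the phenyl ring would stabilise partial positive or radical character on the carbon that lets go of oxygen. It also expected the new alkene to enter conjugation with the phenyl ring, which should make the product more stable than the reactant. The forecaster held that both effects should lower the barrier relative to the unsubstituted parent ether and should shift the transition state toward the reactant side. With the carbon-oxygen bond weakened in this way, its breaking was expected to run ahead of the making of the carbon-carbon bond. The forecaster still expected a single pass through one transition state.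

Now follow the path. Two conventions come in here: energies are given in electronic energy at B3LYP-D3(BJ)/def2-SVP in the gas phase, unless something else is named, and a barrier is counted from the minimum at the reactant end of the path, and the bond orders are of Wiberg's kind, in the IAO basis. At the start of the stretch, look at the gap between the two methylene ends and at the bond from oxygen to the benzylic carbon: at 1% of the stretch of the path in which the bonds change the electronic energy at B3LYP-D3(BJ)/def2-SVP in the gas phase is 10.0 kcal/mol above the minimum at the reactant end of the path, with C2-C5 at 2.91 Å (bond order 0.03), O7-C8 at 1.48 Å (0.86).

The next thing to ask is how high the top is. For the climb the calculation gives a barrier of 22.5 kcal/mol in electronic energy above the minimum at the reactant end of the path at B3LYP-D3(BJ)/def2-SVP in the gas phase. A second functional on the same geometries gives a barrier of 29.5 kcal/mol in electronic energy above the minimum at the reactant end of the path at M06-2X/def2-TZVP//B3LYP-D3(BJ)/def2-SVP in the gas phase. On the height, the blind forecast of 24.0 kcal/mol for the barrier in electronic energy above the minimum at the reactant end of the path at B3LYP-D3(BJ)/def2-SVP in the gas phase came out 1.5 kcal/mol too high, which counts as a hit.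

Where on the stretch does that top sit, and what are the two sigma bonds doing there? In the calculation, the transition state lies at 42% of the stretch of the path in which the bonds change, and at the transition state, O7-C8 is further along than C2-C5. On the placement, the blind forecast that the transition state would be early does not hold: judged by how far the bond changes have come, the transition state is central.

Do the two bonds change as a pair or in turn? The midpoints of the two changes can be located on the path: O7-C8 reaches half of its change at 37% of the stretch of the path in which the bonds change, whereas C2-C5 reaches half of its change at 62% of that stretch. On the sequence, the blind forecast that O7-C8 would change before C2-C5 along the path holds: along the path O7-C8 changes before C2-C5. On the form of the path, the forecast that the path would run in one stage holds: the path has a single stage.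

That leaves the product end, where the same two distances are worth a final look, now with the aldehyde and the styrene-type alkene in place: at 100% of the stretch of the path in which the bonds change the electronic energy at B3LYP-D3(BJ)/def2-SVP in the gas phase is -8.6 kcal/mol above the minimum at the reactant end of the path, with C2-C5 at 1.63 Å (bond order 0.92), O7-C8 at 2.44 Å (0.03).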